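`O=c1o[cH:6][cH:8][cH:5][cH:4]1.c1ccc(C[CH:9]=[CH2:7])cc1>>O=C1O[C@H:6]2[CH:8]=[CH:5][C@@H:4]1[C@H:9](Cc1ccccc1)[CH2:7]2`

`O=c1o[cH:6][cH:8][cH:5][cH:4]1.Cc1ccc([CH:9]=[CH2:7])cc1>>Cc1ccc([C@H:9]2[C@@H:4]3C(=O)O[C@@H:6]([CH:8]=[CH:5]3)[CH2:7]2)cc1`

Each of the two reactions drawn here, read from left to right, is a Diels-Alder reaction of a 2-pyrone with an alkene.

The two structures differ at one position, the group on C9: the benzyl member carries a benzyl group there, the 4-methylphenyl member a 4-methylphenyl group. The diene partner is the same molecule in both members, a pyrone, whose ring holds a ring oxygen and a carbonyl group. Its four-carbon diene unit runs C4, C5, C8, C6, with C4 bonded to the carbonyl carbon and C6 bonded to the ring oxygen. The other partner in each member is a terminal alkene: C7 is its methylene end, and C9 is the end that bears the group. In both members C4-C9 forms and C6-C7 forms, and no bond breaks. C5-C8 rises to a double bond, while C4-C5, C8-C6 and C9-C7 each drop to a single bond. The changed group thus sits directly on an atom that gains a bond. In the benzyl member a methylene carbon stands between C9 and a phenyl ring; in the 4-methylphenyl member the benzene ring is bonded to C9 itself and bears its methyl group at the ring position opposite that attachment. Each product is a bicyclic lactone with C4 and C6 as bridgeheads, joined by three two-atom bridges: the carbonyl carbon with the ring oxygen, C5 with C8, and C9 with C7.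

One set of geometries, from B3LYP-D3(BJ)/def2-SVP, serves both kinds of energy, and the harmonic frequencies come from there too; every barrier below is computed at B3LYP-D3(BJ)/def2-SVP in the gas phase; either member's barrier starts from the separated molecules; at 1.0 kcal/mol or less a gap counts as too close to call; a free energy here means 298.15 K and an ideal gas at 1 atm for every molecule; the free energy, unlike the electronic energy, counts that two separate molecules give up free motion to reach one saddle point.

The benzyl member comes to a barrier of 16.4 kcal/mol in electronic energy, the 4-methylphenyl member to one of 13.3 kcal/mol, a gap of 3.1 kcal/mol with the 4-methylphenyl member as the lower.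

In free energy the calculation gives 31.1 kcal/mol for the benzyl member and 28.2 kcal/mol for the 4-methylphenyl member: the two lie 2.9 kcal/mol apart, and the 4-methylphenyl member has the lower barrier.

The barriers move by +14.7 kcal/mol for the benzyl member and by +14.9 kcal/mol for the 4-methylphenyl member between electronic energy and free energy; the 4-methylphenyl member's barrier less the benzyl member's makes a gap of -3.1 kcal/mol before the change and of -2.9 kcal/mol after, a move of 0.2 kcal/mol.

Taking the counted pairs of the class together, 168 pairs of 123 reactions, the median size of a barrier's move is 14.9 kcal/mol, that of a gap's move 0.4 kcal/mol; 0.7 kcal/mol or less is the move of eight gaps in ten; 120 of the pairs have a gap that is called in electronic energy: in free energy the order is kept in 109 of these, turned round in 1 and too close to call in 10; the class's count takes in this pair too.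

Should a further pair of this class come up, the gap in electronic energy carries over to free energy as it is, within 0.7 kcal/mol in eight cases of ten; against a gap's 0.4 kcal/mol, a barrier's own median move is 14.9 kcal/mol: twice as much or more; these numbers leave aside how near the harmonic treatment comes to the truth.

This pair's own move of the gap, 0.2 kcal/mol, lies within the 0.7 kcal/mol that covers eight cases of ten; the 4-methylphenyl member has the lower barrier in electronic energy and in free energy alike: the order holds.

How often such an estimate holds was counted on some computed cases of the class; for further cases it may hold less often.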